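What the forecaster could see: the structures, the bonds that change, the level, the medium and what was asked. What it could not see: any number from the calculation. The step as drawn: `F[C:4]([CH:7]=[CH2:6])=[CH2:9].O=[N+]([O-])/[CH:5]=[CH:1]/C(F)(F)F>>O=[N+]([O-])[C@H:5]1[CH2:9][C:4](F)=[CH:7][CH2:6][C@@H:1]1C(F)(F)F`. As drawn, from left to right, this step is a Diels-Alder reaction. Partner A is `[CH2:6]=[CH:7][C:4](=[CH2:9])F`, which bears C4, C6, C7 and C9, and partner B is `O=[N+]([O-])/[CH:5]=[CH:1]/C(F)(F)F`, which bears C1 and C5.

Reading the labels, partner A carries a fluorine on C4, and its two chain ends are C6 and C9. In partner B the nitro group stands on C5 and the trifluoromethyl group on C1. Two bonds form, C6-C1 and C9-C5, and they close a six-membered carbon ring. In that ring C7-C4 rises to a double bond. C6-C7 drops to a single bond, C4-C9 drops to a single bond, and C1-C5 drops to a single bond.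

Next comes what it reasoned from those drawings. The forecaster reasoned that partner B would be strongly electron-poor, with the nitro group withdrawing through conjugation and the trifluoromethyl group withdrawing inductively. The forecaster judged partner A to be only mildly activated, because the fluorine on C4 would donate weakly and withdraw inductively. The forecaster thought C9 would be the somewhat richer end of partner A, and that pairing it with C5 would carry only a small penalty. The forecaster concluded that the low-lying acceptor orbital of partner B should be the dominant factor for the barrier. The forecaster expected C1 to be the more electrophilic end of partner B because of its place beta to the nitro group. C6-C1 should then be the shorter forming bond at the transition state. C9-C5 was thought to stay longer, since C5 would be loaded by the nitro group and would carry less of the accepting orbital. With so reactive a partner B and an exothermic ring closure, the transition state should lie early, with long forming bonds.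

Now the calculation. The path runs in one stage. How far apart are the reacting ends at the saddle point? Two ends to look at for the bond onto C1: C6-C1 measuring 1.54 Å at the product end of the path, and C6-C1 measuring 2.17 Å at the transition state. The forecast of 2.15 Å for C6-C1 proved 0.02 Å too short, which counts as a hit. On the other side of the ring the same pair of values: C9-C5 measuring 1.53 Å at the product end of the path, and C9-C5 measuring 2.40 Å at the transition state. The forecast of 2.48 Å for C9-C5 proved 0.08 Å too long, which counts as a hit.

Distances alone leave open how far the electrons have moved, so on to bond orders. The charges are IAO charges and the bond orders are of Wiberg's kind, in the IAO basis, at B3LYP-D3(BJ)/def2-SVP. The two forming bonds show a bond order of 0.37 for C6-C1 at the transition state and a bond order of 0.27 for C9-C5. Among the bonds drawn double in the reactants, the calculation has a bond order of 1.51 for C6-C7, a bond order of 1.52 for C4-C9 and a bond order of 1.46 for C1-C5. The middle bond of the four-carbon chain carries a bond order of 1.30 for C7-C4. C6-C1 has covered 38% of the way to its product bond order, and C9-C5 has covered 27% of the way to its product bond order. On average the two forming bonds stand at 32% of their change in bond order. The blind forecast that the transition state would be early holds: the transition state is early.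

Where does the charge stand? The two end carbons of partner A start with -0.26 e on C6 at the reactant end of the path and -0.35 e on C9, and the saddle point has -0.23 e on C6 at the transition state and -0.30 e on C9. The two carbons of partner B start with -0.15 e on C1 at the reactant end of the path and -0.07 e on C5, and the saddle point has -0.18 e on C1 at the transition state and -0.10 e on C5. Per molecule, partner A has given up 0.18 e of charge at the transition state, and partner B has taken up 0.18 e of charge at the transition state.

The orbital energies go with that. One molecule has the HOMO of partner A at -6.6 eV at B3LYP-D3(BJ)/def2-SVP and the LUMO of partner A at -1.3 eV at B3LYP-D3(BJ)/def2-SVP. The other has the HOMO of partner B at -8.7 eV at B3LYP-D3(BJ)/def2-SVP and the LUMO of partner B at -3.3 eV at B3LYP-D3(BJ)/def2-SVP. The gap from the HOMO of partner A to the LUMO of partner B at B3LYP-D3(BJ)/def2-SVP, 3.3 eV, is smaller than the gap from the HOMO of partner B to the LUMO of partner A at B3LYP-D3(BJ)/def2-SVP, 7.4 eV.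

Last, the energy side. Unless something else is named, barriers are counted from the separated molecules and given in electronic energy, in the gas phase, at ωB97M-V/def2-TZVP//B3LYP-D3(BJ)/def2-SVP. Bringing partner A into its transition-state shape costs an electronic distortion energy of partner A of 17.1 kcal/mol at B3LYP-D3(BJ)/def2-SVP in the gas phase. For partner B the cost is an electronic distortion energy of partner B of 11.5 kcal/mol at B3LYP-D3(BJ)/def2-SVP in the gas phase. Against these stands an electronic interaction energy of -22.2 kcal/mol between the two distorted partners at the transition state at B3LYP-D3(BJ)/def2-SVP in the gas phase. Over the whole step the calculation has a -53.7 kcal/mol reaction energy between the separate, relaxed molecules of the two sides, in electronic energy at ωB97M-V/def2-TZVP//B3LYP-D3(BJ)/def2-SVP in the gas phase. Two figures remain for the climb. The one from the geometry level is a barrier of 6.3 kcal/mol above the separated molecules, in electronic energy at B3LYP-D3(BJ)/def2-SVP in the gas phase. The second figure is a barrier of 13.9 kcal/mol above the separated molecules, in electronic energy at ωB97M-V/def2-TZVP//B3LYP-D3(BJ)/def2-SVP in the gas phase. The blind forecast of 15.0 kcal/mol for the barrier in electronic energy above the separated molecules at ωB97M-V/def2-TZVP//B3LYP-D3(BJ)/def2-SVP in the gas phase proved 1.1 kcal/mol too high, which counts as a hit.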